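`C[C:7]#[N+:6][S-:8].C1C[C:2](=[O:3])C1>>C[C:7]1=[N:6][S:8][C:2]2(CCC2)[O:3]1`

`FC(F)(F)[C:7]#[N+:6][S-:8].C1C[C:2](=[O:3])C1>>FC(F)(F)[C:7]1=[N:6][S:8][C:2]2(CCC2)[O:3]1`

The pair shown is made of two reactions of a single class: each time, from left to right as drawn, a 1,3-dipolar cycloaddition of a nitrile sulfide to a carbonyl group.

One change separates the two reactions: the group on C7, a methyl group in the methyl member and a trifluoromethyl group in the trifluoromethyl member. Left-hand side, in each: two molecules. One is the nitrile sulfide, with C7 triply bonded to N6, the formal positive charge on N6, and the formal negative charge on S8. The other is cyclobutanone, with C2 double-bonded to O3 in its carbonyl group. Right-hand side, in each: one uncharged molecule. Its five-membered ring shares one carbon with a four-membered ring. The shared carbon is C2, and the ring runs C7, N6, S8, C2, O3 and back to C7. In both members the right-hand side has two bonds that the left-hand side has not: C7-O3 and S8-C2. No drawn bond is gone outright. O3-C2 drops to a single bond, and C7-N6 is drawn triple on the left and double on the right. The varied group sits directly on C7 on both sides: on the nitrile carbon at the left, on the ring carbon between N6 and O3 at the right, so on an atom whose bonds change.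

The reaction energies compared are electronic ones, from the single level B3LYP-D3(BJ)/def2-SVP; either member's reaction energy is a difference between the separate, relaxed molecules of the two sides: right-hand side less left-hand side; which member has the lower, that is the more negative, reaction energy is said only for differences above 1.0 kcal/mol; the structures of reactants and products were optimised once, in the gas phase, and both media use them. Taken in the gas phase, the reaction energy is -30.8 kcal/mol in the methyl member's case and -36.2 kcal/mol in the trifluoromethyl member's: the trifluoromethyl member is lower in reaction energy by 5.4 kcal/mol. The methyl member's reaction energy in a conductor-like polarizable continuum model of toluene amounts to -27.5 kcal/mol, the trifluoromethyl member's to -35.1 kcal/mol, so that the trifluoromethyl member lies 7.6 kcal/mol lower. The difference, the trifluoromethyl member's reaction energy less the methyl member's, is what a formal exchange would cost or give: the trifluoromethyl member's reaction forwards together with the methyl member's backwards. Between the gas phase and the conductor-like model of toluene the shifts in reaction energy are +3.3 kcal/mol for the methyl member, +1.1 kcal/mol for the trifluoromethyl member; the difference reads -5.4 kcal/mol in the gas phase and -7.6 kcal/mol in the conductor-like model of toluene and so changes by 2.2 kcal/mol. The count for this class covers 38 pairs built from 36 reactions: a pair's difference changes by a median of 0.9 kcal/mol, against 2.4 kcal/mol for a reaction energy alone, both as sizes; in eight pairs out of ten the change is 1.4 kcal/mol or less; a lower member can be named in the gas phase in 31 pairs: in the conductor-like model of toluene the same member is lower in 29, the other in none, and the call is too close in 2; this pair was itself counted for the class. On a further pair from this class, take the difference as it stands in the gas phase and use that value in the conductor-like model of toluene: eight pairs out of ten stay within 1.4 kcal/mol; the ranking is kept in 29 of 31 ranked pairs; for a single reaction energy the median shift is 2.4 kcal/mol: at least twice a difference's 0.9 kcal/mol; the accuracy of the continuum model is not what these counts test. In this pair the difference changes by 2.2 kcal/mol, outside the rule's 1.4 kcal/mol; and the trifluoromethyl member keeps the lower reaction energy from the gas phase to the conductor-like model of toluene.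

How often such an estimate holds was counted on some computed cases of the class; for further cases it may hold less often.

With the geometries unchanged, a better level, ωB97M-V/def2-TZVP, gives gas-phase reaction energies of -37.8 kcal/mol for the methyl member and -45.4 kcal/mol for the trifluoromethyl member.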